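The question is how high the barrier of the step below stands at each of six levels of theory, and how far each number lies from that of the level at which the structures were optimised.

The reactant `CO[CH2:9][C:7]1([Se@:8](C)=[O:5])CCCC1` carries a methoxy group and the hydrogen H9 on C9. Beside C9 stands C7, a member of a five-membered carbon ring, and C7 bears the selenium atom Se8. Se8 holds a methyl group and the oxygen O5.

The step as drawn is `CO[CH2:9][C:7]1([Se@:8](C)=[O:5])CCCC1>>CO[CH:9]=[C:7]1CCCC1.C[Se:8][OH:5]`.

The step drawn here, read from left to right, is a selenoxide syn elimination.

Reading the two sides against each other, H9 passes from C9 to O5. H9-O5 forms, H9-C9 breaks and C7-Se8 breaks, while C9-C7 rises to a double bond and Se8-O5 drops to a single bond. The five-membered ring stays whole in `CO[CH:9]=[C:7]1CCCC1`, and selenium leaves with its methyl group, O5 and H9 as `C[Se]O`.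

The saddle point and the minima on both sides were optimised at B3LYP-D3(BJ)/def2-SVP, and every other level here is a single point on those structures. How high is the barrier at the level of the optimisation? What does each single point give? How far does each one stand from that reference?

The setting, unless another is named: electronic energy, B3LYP-D3(BJ)/def2-SVP, the gas phase, with a barrier measured from the reactant at its lowest located minimum.

For the saddle point of this step, the calculation finds a 20.1 kcal/mol barrier above the reactant at its lowest located minimum, in electronic energy at B3LYP-D3(BJ)/def2-SVP in the gas phase. The series of single points opens with a 28.8 kcal/mol barrier above the reactant at its lowest located minimum, in electronic energy at M06-2X/6-31G(d)//B3LYP-D3(BJ)/def2-SVP in the gas phase. The next single point gives a 29.8 kcal/mol barrier above the reactant at its lowest located minimum, in electronic energy at M06-2X/def2-TZVP//B3LYP-D3(BJ)/def2-SVP in the gas phase. With a change of functional, the series continues with a 22.8 kcal/mol barrier above the reactant at its lowest located minimum, in electronic energy at PBE0-D3(BJ)/def2-SVP//B3LYP-D3(BJ)/def2-SVP in the gas phase. The companion of that entry, with the other basis set, comes out as a 25.5 kcal/mol barrier above the reactant at its lowest located minimum, in electronic energy at PBE0-D3(BJ)/def2-TZVP//B3LYP-D3(BJ)/def2-SVP in the gas phase. The series closes with a 26.9 kcal/mol barrier above the reactant at its lowest located minimum, in electronic energy at ωB97X-D/def2-SVP//B3LYP-D3(BJ)/def2-SVP in the gas phase.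

Now the two ends of the step. Between the reactant and the products, the level of the optimisation gives a 1.7 kcal/mol reaction energy between the separate, relaxed molecules of the two sides, in electronic energy at B3LYP-D3(BJ)/def2-SVP in the gas phase. The single points, in the same order, begin with a 1.8 kcal/mol reaction energy between the separate, relaxed molecules of the two sides, in electronic energy at M06-2X/6-31G(d)//B3LYP-D3(BJ)/def2-SVP in the gas phase. Next stands a 0.8 kcal/mol reaction energy between the separate, relaxed molecules of the two sides, in electronic energy at M06-2X/def2-TZVP//B3LYP-D3(BJ)/def2-SVP in the gas phase. The change of functional brings a 4.7 kcal/mol reaction energy between the separate, relaxed molecules of the two sides, in electronic energy at PBE0-D3(BJ)/def2-SVP//B3LYP-D3(BJ)/def2-SVP in the gas phase. Its companion gives a 5.1 kcal/mol reaction energy between the separate, relaxed molecules of the two sides, in electronic energy at PBE0-D3(BJ)/def2-TZVP//B3LYP-D3(BJ)/def2-SVP in the gas phase. The final entry is a 1.0 kcal/mol reaction energy between the separate, relaxed molecules of the two sides, in electronic energy at ωB97X-D/def2-SVP//B3LYP-D3(BJ)/def2-SVP in the gas phase.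

That leaves the distance of each barrier from the reference, taken in the same order.

To begin, with B3LYP-D3(BJ)/def2-SVP as the reference, M06-2X/6-31G(d)//B3LYP-D3(BJ)/def2-SVP gives a barrier, counted from the reactant at its lowest located minimum, that is 8.7 kcal/mol higher, in electronic energy in the gas phase. For the second single point, with B3LYP-D3(BJ)/def2-SVP as the reference, M06-2X/def2-TZVP//B3LYP-D3(BJ)/def2-SVP gives a barrier, counted from the reactant at its lowest located minimum, that is 9.7 kcal/mol higher, in electronic energy in the gas phase. For the third, with B3LYP-D3(BJ)/def2-SVP as the reference, PBE0-D3(BJ)/def2-SVP//B3LYP-D3(BJ)/def2-SVP gives a barrier, counted from the reactant at its lowest located minimum, that is 2.7 kcal/mol higher, in electronic energy in the gas phase. For the fourth, with B3LYP-D3(BJ)/def2-SVP as the reference, PBE0-D3(BJ)/def2-TZVP//B3LYP-D3(BJ)/def2-SVP gives a barrier, counted from the reactant at its lowest located minimum, that is 5.4 kcal/mol higher, in electronic energy in the gas phase. For the fifth, with B3LYP-D3(BJ)/def2-SVP as the reference, ωB97X-D/def2-SVP//B3LYP-D3(BJ)/def2-SVP gives a barrier, counted from the reactant at its lowest located minimum, that is 6.8 kcal/mol higher, in electronic energy in the gas phase.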